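The question: how high is the barrier of `Fc1cccc([N:6]=[N+:7]=[N-:8])c1.N#C[C:9]#[C:4]C#N>>N#C[c:9]1[n:6](-c2cccc(F)c2)[n:7][n:8][c:4]1C#N`, and what does its transition state look like?

The forecaster thought of the two cyano groups at once. It reasoned that they would pull electron density out of the alkyne and lower its empty level. The forecaster concluded that the filled azide level should donate into that empty level, and that the step should be fast. It judged that the fluorine on the benzene ring would dampen this donation only slightly.

The step drawn here, read from left to right, is a 1,3-dipolar cycloaddition of an azide to an alkyne. Partner A is `[N-:8]=[N+:7]=[N:6]c1cccc(F)c1`, which bears N6, N7 and N8, and partner B is `N#C[C:9]#[C:4]C#N`, which bears C4 and C9. Two bonds form, N6-C9 and N8-C4. The product carries a five-membered ring with a cyano group on each of its two carbons. N6 carries the fluorinated benzene ring, and N8 is the terminal nitrogen of the azide.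

The forecaster reasoned that any unevenness at the transition state should come from the azide alone, since both alkyne carbons carried the same group. It mistook terminal N8, with no group in its way, for the more nucleophilic end, which in an azide is the substituted nitrogen, here N6. It expected N8-C4 to be the shorter and more advanced bond, and it expected N6-C9 to lag at a longer distance. The forecaster argued that a strongly exothermic closure of the ring should bring the transition state early, with both forming bonds still long. It pictured the azide only slightly bent and the alkyne only beginning to leave linearity. The forecaster concluded with one figure for the barrier above the encounter complex.

The answer starts at the saddle point, with the two distances that carry the ring closure. The optimised structure has an N6-C9 distance of 2.13 Å at the transition state, and the forecast of 2.35 Å for N6-C9 turned out 0.22 Å too long. On the N8 side comes an N8-C4 distance of 2.15 Å: the forecast of 2.15 Å for N8-C4 turned out exactly right, which counts as a hit. N6-C9 at the transition state, 2.13 Å, and N8-C4, 2.15 Å, are about the same. The ring of the product closes with an N6-C9 distance of 1.37 Å at the product end of the path and an N8-C4 distance of 1.36 Å.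

The next question is the look of the transition state, and here by bond order is meant the Wiberg bond order in the IAO basis, by charge the IAO charge, at B3LYP-D3(BJ)/def2-SVP. How far have the forming bonds come, and what remains of the bonds they draw on? The two new contacts carry N6-C9 with a bond order of 0.29 at the transition state and N8-C4 with a bond order of 0.30. The azide keeps N7-N8 with a bond order of 2.15, and the alkyne keeps C9-C4 with a bond order of 2.22. N6-C9 has made 24% of its change in bond order, and N8-C4 has made 23% of its change in bond order. On average the two forming bonds stand at 23% of their change in bond order. The blind forecast that the transition state would be early holds: this is an early transition state. At the transition state, N6-C9 and N8-C4 are about equally far along, and along the path N8-C4 and N6-C9 change together. Does the path pass through an intermediate? The path has a single stage.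

Does charge pass from one molecule to the other on the way up? Between the two, partner A has given up 0.15 e of charge at the transition state, and partner B has taken up 0.15 e of charge at the transition state.

Now the energies. For these, unless the sentence names something else, read every energy as electronic energy at ωB97M-V/def2-TZVP on geometries from B3LYP-D3(BJ)/def2-SVP in the gas phase and every barrier as measured from the complex of the two partners. Which of the two molecules pays more for its distortion? The electronic distortion energy of partner B at B3LYP-D3(BJ)/def2-SVP in the gas phase, 12.9 kcal/mol, is smaller than that of partner A, 17.7 kcal/mol. Set against this distortion stands an electronic interaction energy of -17.4 kcal/mol between the two distorted partners at the transition state at B3LYP-D3(BJ)/def2-SVP in the gas phase. Over the whole step, the ring closure comes with a reaction energy of -66.9 kcal/mol at ωB97M-V/def2-TZVP//B3LYP-D3(BJ)/def2-SVP in the gas phase, in electronic energy, between the minima at the two ends of the path.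

What does a surrounding medium do to the climb? Going from the gas phase to the SMD (solvation model based on density) continuum model of acetonitrile at B3LYP-D3(BJ)/def2-SVP, in electronic energy, moves the barrier, counted from the separated molecules, by 0.9 kcal/mol: the two values count as about the same. Going from the gas phase to the SMD (solvation model based on density) continuum model of toluene at B3LYP-D3(BJ)/def2-SVP, in electronic energy, moves the barrier, counted from the separated molecules, by 0.5 kcal/mol: the two values count as about the same.

The last question is the barrier itself, on one set of structures. Level after level on the same structures (the saddle point and the minima on both sides, from B3LYP-D3(BJ)/def2-SVP), the barrier in electronic energy above the complex of the two partners in the gas phase reads 18.3 kcal/mol at B3LYP-D3(BJ)/def2-SVP, 16.9 kcal/mol at B3LYP-D3(BJ)/6-31G(d), 20.2 kcal/mol at M06-2X/6-31G(d), 17.1 kcal/mol at PBE0-D3(BJ)/def2-SVP and 20.3 kcal/mol at ωB97M-V/def2-TZVP. The blind forecast of 13.0 kcal/mol for the barrier in electronic energy above the complex of the two partners at ωB97M-V/def2-TZVP//B3LYP-D3(BJ)/def2-SVP in the gas phase turned out 7.3 kcal/mol too low.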